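Class, the forecaster's first thought went to the drawing, and yours should as well. Here it is: `Fc1ccc([N:3]=[N+:4]=[N-:9])cc1.FC(F)(F)OC[C:7]#[CH:2]>>Fc1ccc(-[n:3]2[n:4][n:9][cH:2][c:7]2COC(F)(F)F)cc1`.

As drawn, from left to right, this step is a 1,3-dipolar cycloaddition of an azide to an alkyne.

Of the two molecules, partner A is `[N-:9]=[N+:4]=[N:3]c1ccc(F)cc1`, which bears N3, N4 and N9, and partner B is `[CH:2]#[C:7]COC(F)(F)F`, which bears C2 and C7.

Read the drawing with me and write the labels down, because you will need them. N3 carries the fluorinated benzene ring. C7 carries the methylene group with its trifluoromethoxy group, and C2 is the terminal carbon with its hydrogen. Two new bonds form, N3-C7 and N9-C2, and a five-membered ring closes.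

What did the forecaster make of these two partners? It judged that neither would be strongly activated. It thought the ring fluorine would change the azide only slightly. The forecaster assumed that the trifluoromethoxymethyl group would withdraw electrons only weakly from one carbon away. The forecaster expected the barrier to be dominated by the distortion needed to bend both partners toward the ring. It reasoned that tying the two molecules together would add an entropic cost in a free energy.

And the two forming bonds? The forecaster mistook N9 for the more nucleophilic end, which in an azide is the substituted nitrogen, here N3. It thought C2 the more electrophilic end of the alkyne. It expected N9-C2 to be the shorter of the two at the transition state, with N3-C7 stretched out further.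

How far along should the transition state be? The forecaster reasoned that the reaction should be strongly exothermic and the distortion cost large. It concluded that the forming bonds would still be long, the partners only partly bent and the transition state central.

Now to the calculation, one question at a time. The path runs in one stage, and its saddle point has a single imaginary frequency of 427i cm-1.

What do the forming bonds look like there? The optimised structure has N3-C7 measuring 2.26 Å at the transition state. The forecast of 2.30 Å for N3-C7 proved 0.04 Å too long, which counts as a hit.

Now turn to the second forming bond, and you find N9-C2 measuring 2.08 Å. The forecast of 2.15 Å for N9-C2 proved 0.07 Å too long, which counts as a hit.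

What does the motion across the saddle do to this pair? N3-C7 makes up 33% of the stretching of the two forming bonds in the imaginary mode, and N9-C2 makes up 67% of the stretching of the two forming bonds in the imaginary mode.

Where do these bonds finish? The finished ring has N3-C7 measuring 1.37 Å at the product end of the path and N9-C2 measuring 1.36 Å.

What does it cost to reach that saddle point? For the energies from here on, energies are given in free energy (low modes after Grimme, 1 atm) at ωB97M-V/def2-TZVP//B3LYP-D3(BJ)/def2-SVP in the gas phase and a barrier is counted from the complex of the two partners, unless something else is named.

You can split the climb into three terms: the cost of distorting partner A, the cost of distorting partner B, and the interaction between the two. Look at the partners one at a time: the electronic distortion energy of partner B at B3LYP-D3(BJ)/def2-SVP in the gas phase, 9.4 kcal/mol, is smaller than that of partner A, 18.8 kcal/mol. Now bring the distorted partners to each other, and the 18.8 kcal/mol of electronic energy to distort partner A, the 9.4 kcal/mol of electronic energy to distort partner B and the electronic interaction energy of -16.8 kcal/mol between them add up to the barrier of 11.4 kcal/mol in electronic energy above the separated molecules at B3LYP-D3(BJ)/def2-SVP in the gas phase.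

Which figure do you quote for this step? The calculation arrives at a barrier that comes to 24.2 kcal/mol above the complex of the two partners, in free energy (low modes after Grimme, 1 atm) at ωB97M-V/def2-TZVP//B3LYP-D3(BJ)/def2-SVP in the gas phase. The blind forecast of 27.0 kcal/mol for the barrier in free energy (low modes after Grimme, 1 atm) above the complex of the two partners at ωB97M-V/def2-TZVP//B3LYP-D3(BJ)/def2-SVP in the gas phase proved 2.8 kcal/mol too high.

And past the summit? The step ends with a -60.7 kcal/mol reaction energy between the minima at the two ends of the path, in free energy (low modes after Grimme, 1 atm) at ωB97M-V/def2-TZVP//B3LYP-D3(BJ)/def2-SVP in the gas phase.

One more convention before the last question: charges are IAO charges and bond orders are Wiberg bond orders in the IAO basis, at B3LYP-D3(BJ)/def2-SVP.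

Start with the molecules as wholes, where the structure carries a net charge of 0.00 e on partner A at the transition state and a net charge of 0.00 e on partner B at the transition state. Atom by atom, N3 shows -0.26 e on N3 at the reactant end of the path and then -0.19 e on N3 at the transition state. At the other end of the azide, N9 shows -0.17 e on N9 at the reactant end of the path and then -0.14 e on N9 at the transition state.

Now the bonds themselves. The forming pair stands at a bond order of 0.25 for N3-C7 and a bond order of 0.34 for N9-C2. Inside the two partners you read a bond order of 2.10 for N4-N9 and a bond order of 2.51 for C7-C2.

How far has the ring closure come? N3-C7 has made 20% of its change in bond order, and N9-C2 has made 25% of its change in bond order. The two forming bonds have made 23% of their change in bond order on average.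

On the place of the saddle point along the path, the blind forecast that the transition state would be central does not hold: the transition state is early.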